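The amidine below breaks up into three molecules: `[H]/N=[C:7](\[NH2:1])[CH:9](C)[CH2:8][C:6]#C>>C[CH:9]=[CH2:8].N=[C:7]=[NH:1].C#[CH:6]`. The level is B3LYP-D3/TZVP in the gas phase and the energies are given in electronic energy, unless something else is named; a barrier is counted from the reactant as the data set optimised it on its own. The energies are the RGD1 data set's own, at B3LYP-D3/TZVP; the set assigned the saddle point to this reaction with a trained classifier and reports no path followed from it at a DFT level; bond orders and charges are ours, at B3LYP-D3(BJ)/def2-SVP on the data set's geometries. How high is the barrier, and how do the two bonds to the hydrogen H1, N1-H1 and C6-H1, compare in how far each has come at the transition state?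

What does the reactant look like? The carbon C7 carries an imine nitrogen and the amino nitrogen N1, which holds H1. C7 is also bonded to C9, the carbon with the methyl group. C9 is bonded to the methylene carbon C8, and C8 to C6, the inner carbon of a terminal alkyne.

Which bonds have to change? The products are propene, a carbodiimide and acetylene. To give separate fragments, C9-C7 breaks and C8-C6 breaks. Acetylene needs a hydrogen on C6, and N1 has one hydrogen fewer in the product, so N1-H1 breaks and C6-H1 forms. In the drawn structures C9-C8 rises to a double bond, and C7-N1 rises to a double bond as well.

What kind of transition state does this make? Going round from H1 through N1, C7, C9, C8 and C6 and back to H1 gives a ring of six reacting atoms. What are the distances in that ring? The geometry of the calculation has C6-H1 at 1.18 Å and N1-H1 at 1.49 Å and C9-C7 at 1.96 Å and C8-C6 at 2.18 Å at the transition state.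

How far has each bond come? Here bond orders are Wiberg bond orders in the IAO basis and charges are IAO charges, at B3LYP-D3(BJ)/def2-SVP on the data set's geometries. For the two bonds to the hydrogen the calculation gives an N1-H1 bond order of 0.26 at the transition state and a C6-H1 bond order of 0.67. In shares of the whole change, N1-H1 has made 71% of its change in bond order, and C6-H1 has made 70% of its change in bond order.

Where do the breaking carbon-carbon bonds stand beside the hydrogen? On the alkyne side, C8-C6 has made 71% of its change in bond order, and C6-H1, N1-H1 and C8-C6 are about equally far along at the transition state. On the amidine side, C9-C7 has made 51% of its change in bond order at the transition state, and at the transition state, C9-C7 is less advanced than N1-H1.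

Where does the saddle point stand between the two sides? By the calculation, the four forming and breaking bonds have made 66% of their change in bond order on average at the transition state, and the transition state is late.

What does it cost to turn one molecule into three? The calculation gives a reaction energy of 44.7 kcal/mol in electronic energy at B3LYP-D3/TZVP in the gas phase (between the molecules of the two sides, each as the data set optimised it on its own).

How high is the climb? The calculation gives a barrier of 99.9 kcal/mol in electronic energy at B3LYP-D3/TZVP in the gas phase (above the reactant as the data set optimised it on its own). For the way back it gives a reverse barrier of 55.2 kcal/mol in electronic energy at B3LYP-D3/TZVP in the gas phase (above the separate products, each as the data set optimised it on its own).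

Answer: a barrier of 99.9 kcal/mol in electronic energy at B3LYP-D3/TZVP in the gas phase (above the reactant as the data set optimised it on its own); N1-H1 and C6-H1 equally far along at the transition state.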